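Before trusting any barrier for this step, it is fair to ask what the drawing alone says. The reactant `[H]/N=[C:7]1/[NH:5][C:8](=O)[N:2]1N` is a ring of four atoms: N2, C7, N5 and C8. N2 carries an amino group. C7 carries an imino group outside the ring. N5 carries a hydrogen. C8 carries a carbonyl oxygen. Each ring nitrogen is thus bonded to both ring carbons.

What has to happen to reach `N[N:2]=[C:8]=O` and `N=[C:7]=[NH:5]`? Two ring bonds are given up: N2-C7 breaks, and N5-C8 breaks. The two ring bonds that stay are drawn single in the reactant and double in the products: N5-C7 rises to a double bond, and N2-C8 rises to a double bond. So one fragment keeps the amino group, N2, C8 and the oxygen, and the other keeps the imino group, C7 and N5. At the saddle point the reacting atoms form a ring of four atoms.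

The drawing gives no height for the climb, and here the sceptic has to know what a quoted number refers to. For everything that comes next, the level is B3LYP-D3(BJ)/def2-SVP in the gas phase and the energies are given in electronic energy, unless something else is named; a barrier is counted from the minimum at the reactant end of the path. The saddle point and the minima on both sides of it were optimised there, and every other level is a single point on those geometries.

Three things are open. How high is the barrier at the geometry's own level? What do the other levels give for it? By how much does each of them move the number?

For the climb out of the four-membered ring the calculation gives a barrier of 44.2 kcal/mol in electronic energy above the minimum at the reactant end of the path at B3LYP-D3(BJ)/def2-SVP in the gas phase. With the other levels set beside it, on the geometries optimised at B3LYP-D3(BJ)/def2-SVP, the saddle point's and those of the minima on both sides, the barrier in electronic energy above the minimum at the reactant end of the path in the gas phase comes to 44.0 kcal/mol at B3LYP/def2-SVP, 44.4 kcal/mol at M06-2X/def2-TZVP, 45.6 kcal/mol at ωB97M-V/def2-TZVP and 44.2 kcal/mol at B3LYP-D3(BJ)/def2-SVP.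

A barrier says nothing about where the path ends, and that is the next thing to know. Between the ring and the pair of fragments the calculation gives a reaction energy of 21.7 kcal/mol in electronic energy between the minima at the two ends of the path at B3LYP-D3(BJ)/def2-SVP in the gas phase. The same functional taken plainly yields a reaction energy of 20.3 kcal/mol in electronic energy between the minima at the two ends of the path at B3LYP/def2-SVP//B3LYP-D3(BJ)/def2-SVP in the gas phase. The next functional yields a reaction energy of 20.5 kcal/mol in electronic energy between the minima at the two ends of the path at M06-2X/def2-TZVP//B3LYP-D3(BJ)/def2-SVP in the gas phase. The third one yields a reaction energy of 22.3 kcal/mol in electronic energy between the minima at the two ends of the path at ωB97M-V/def2-TZVP//B3LYP-D3(BJ)/def2-SVP in the gas phase.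

What remains is the movement of the barrier against the geometry's own level, level by level in that order. According to the calculation, going from B3LYP-D3(BJ)/def2-SVP to B3LYP/def2-SVP//B3LYP-D3(BJ)/def2-SVP, in electronic energy in the gas phase, moves the barrier, counted from the minimum at the reactant end of the path, by 0.2 kcal/mol, which counts as about the same. For the second level, going from B3LYP-D3(BJ)/def2-SVP to M06-2X/def2-TZVP//B3LYP-D3(BJ)/def2-SVP, in electronic energy in the gas phase, moves the barrier, counted from the minimum at the reactant end of the path, by 0.3 kcal/mol, which counts as about the same. For the third, going from B3LYP-D3(BJ)/def2-SVP to ωB97M-V/def2-TZVP//B3LYP-D3(BJ)/def2-SVP, in electronic energy in the gas phase, raises the barrier, counted from the minimum at the reactant end of the path, by 1.5 kcal/mol.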